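In `C/[C:8]([CH3:6])=[C:9](\c1ccc(Cl)cc1)[CH:5]=[O:2]>>C[C:8](=[CH2:6])/[C:9](c1ccc(Cl)cc1)=[CH:5]\[OH:2]`, the bond to be made is H6-O2 and the bond to be broken is H6-C6.

The step drawn here, read from left to right, is a [1,5] sigmatropic shift of hydrogen from a methyl group, cis to the carbonyl group, to the oxygen of an enone or enal, giving a dienol.

What stands on the left? One neutral molecule, an unsaturated aldehyde. C5 is the aldehyde carbon and O2 is its oxygen, and the carbon-carbon double bond between C8 and C9 lies next to the carbonyl group. C6 is a methyl carbon on C8, and H6 is one of its three hydrogens.

What stands on the right? Again one neutral molecule, now a dienol. The new H6-O2 bond makes a hydroxyl group on C5, and C6 has become a methylene end with two hydrogens.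

Which bonds between C6 and O2 change in the drawing? C6-C8 rises to a double bond. C8-C9 drops to a single bond. C9-C5 rises to a double bond. C5-O2 drops to a single bond. H6 is the only atom that changes its partner.

What else is attached at the reacting carbons? C8 bears a second methyl group. C9 bears a para-chlorophenyl ring, with the chlorine opposite the point of attachment. C5 bears one hydrogen on both sides.

Both reaction energies are differences between the reactant and the product, each at its lowest located minimum, product side less reactant side; the class is one in which one molecule becomes another; energies, geometries and harmonic frequencies alike come from B3LYP-D3(BJ)/def2-SVP, gas phase; free energies are for ideal gases at 298.15 K, each species at 1 atm. This step's reaction energy is 8.1 kcal/mol in electronic energy and 9.4 kcal/mol in free energy: a correction of +1.3 kcal/mol. By itself the entropy term is +0.7 kcal/mol: no molecule is gained or lost, so little free motion is traded for vibration or back; the remaining +0.6 kcal/mol of the correction comes from zero-point energy and thermal enthalpy. Whatever the class, over 14,077 computed steps in which one molecule becomes another, the largest with 26 non-hydrogen atoms, the median correction is 0.0 kcal/mol, four in five from -1.7 kcal/mol to +2.8 kcal/mol; without a class to go by, the estimate is the electronic reaction energy itself, give or take 2.8 kcal/mol. The 153 steps counted for this class have their median correction at +1.3 kcal/mol, and four in five of the corrections lie between +0.9 kcal/mol and +1.9 kcal/mol; the step told here stands inside that range. For a further step of the class: add 1.3 kcal/mol to its electronic reaction energy to obtain the one in free energy; margin 0.6 kcal/mol, that range's farthest reach from its median; it is the correction's spread that the margin measures: how accurate the reaction energy is at this level is another matter. This step by the coarser rule: 8.1 kcal/mol unchanged, against 9.4 kcal/mol from the calculation, a gap of 1.3 kcal/mol, inside that rule's margin of 2.8 kcal/mol. The class's rule on this step: 8.1 kcal/mol plus 1.3 kcal/mol gives 9.4 kcal/mol, which is the computed value to the tenth; on this step the class's rule is the closer of the two.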